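Draw the methoxymethyl case and look at what sits on the reacting atoms: `COC[N:7]=[N+:9]=[N-:4].CC(=O)N[C:2](C)=[CH2:5]>>COC[N:7]1[N:9]=[N:4][C@@:2](C)(NC(C)=O)[CH2:5]1`. The alkene partner, `[CH2:5]=[C:2](C)NC(C)=O`, is the same in all five reactions. Its C2 carries a methyl group and the nitrogen of an acetamido group, and its C5 is a plain methylene end with two hydrogens on it. The azide is a chain of three nitrogens. N4 is the open end and carries no substituent, N9 stands in the middle, and N7 carries the group that changes from member to member.

The bond changes can be read straight from the drawing. N7-C5 forms and N4-C2 forms, and the reacting atoms make a ring of five atoms at the transition state. C5-C2 drops to a single bond, and N7-N9 drops to a single bond. The product, `COC[N:7]1[CH2:5][C@:2](C)(NC(C)=O)[N:4]=[N:9]1`, has a ring of three nitrogens and two carbons, and C2 keeps its methyl group and its acetamido nitrogen.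

Now the groups on N7. In `COC[N:7]=[N+:9]=[N-:4]`, N7 is bonded to a saturated carbon, and that carbon is bonded to the oxygen of a methoxy group. The other four azides put a benzene ring straight on N7. In `[N-:4]=[N+:9]=[N:7]c1cccc(F)c1` the ring has one fluorine meta to N7. In `[N-:4]=[N+:9]=[N:7]c1c(F)c(F)c(F)c(F)c1F` all five free ring carbons carry fluorine. In `[N-:4]=[N+:9]=[N:7]c1ccc(Cl)cc1` a chlorine stands para to N7, and in `[N-:4]=[N+:9]=[N:7]c1ccc(F)cc1` a fluorine stands in that same para position. As drawn, then, the series splits into two groups: one azide with a saturated carbon on N7 and four with a ring carbon on N7. In every member the varied group stays outside the ring that forms, and the alkene end of the drawing never changes.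

From the structures alone one would expect the changing group to decide the barrier. The forecaster reasoned that the acetamido group would make the alkene a strong donor, and it reasoned that the azide's empty orbital would then be the one that counts. The forecaster argued that a group pulling electrons out of the azide would lower that orbital and bring the barrier down. The forecaster expected that the pentafluorophenyl member would have the lowest barrier, with five fluorines pulling on the ring. Next should come the 3-fluorophenyl member, since the forecaster thought that its fluorine would pull through the bonds alone and give nothing back to the carbon bearing the azide. The 4-chlorophenyl member should follow, since the forecaster thought that chlorine would hand a little density back from the para position and still pull on balance. The 4-fluorophenyl member should come after that, since the forecaster thought that fluorine would hand back the strongest share from the same position. The methoxymethyl member should have the highest barrier, since the forecaster reasoned that a saturated group would offer no conjugation and that its oxygen would be too remote to help.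

How high is each climb, then? Unless something else is named, an energy here is an electronic energy at ωB97M-V/def2-TZVP on geometries from B3LYP-D3(BJ)/def2-SVP in the gas phase and a barrier is counted from the complex of the two partners.

The blind forecast that the barriers would rise in the order the pentafluorophenyl member, the 3-fluorophenyl member, the 4-chlorophenyl member, the 4-fluorophenyl member and the methoxymethyl member stays open: the calculation does not settle it: in rising order of the barrier in electronic energy above the complex of the two partners at ωB97M-V/def2-TZVP//B3LYP-D3(BJ)/def2-SVP in the gas phase: the pentafluorophenyl member, 26.8 kcal/mol, and the 4-chlorophenyl member, 27.1 kcal/mol, and the 4-fluorophenyl member, 27.1 kcal/mol, and the methoxymethyl member, 27.2 kcal/mol, and the 3-fluorophenyl member, 27.3 kcal/mol, about the same. Across the five azides the calculation gives a range of 0.5 kcal/mol between the lowest and the highest value of the barrier in electronic energy above the complex of the two partners at ωB97M-V/def2-TZVP//B3LYP-D3(BJ)/def2-SVP in the gas phase in the series.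

Now the reaction energies, the other number a chemist asks for once the ring has closed. In rising order of the reaction energy in electronic energy between the minima at the two ends of the path at ωB97M-V/def2-TZVP//B3LYP-D3(BJ)/def2-SVP in the gas phase: the 3-fluorophenyl member, -25.2 kcal/mol, and the 4-chlorophenyl member, -25.0 kcal/mol, and the methoxymethyl member, -24.8 kcal/mol, and the 4-fluorophenyl member, -24.5 kcal/mol, about the same; the pentafluorophenyl member, -22.7 kcal/mol.

Next comes the transition state itself, where anyone planning such a reaction wants to know how far the two new bonds have got. Charges are IAO charges and bond orders are Wiberg bond orders in the IAO basis, at B3LYP-D3(BJ)/def2-SVP. The transition state is early in all five members. The two forming bonds have made 36% of their change in bond order on average at the transition state of the methoxymethyl member, and at the transition state of the methoxymethyl member, N7-C5 and N4-C2 are about equally far along. The two forming bonds have made 36% of their change in bond order on average at the transition state of the pentafluorophenyl member; at the transition state of the pentafluorophenyl member, N7-C5 and N4-C2 are about equally far along. Turning to the rings with a single halogen, the two forming bonds have made 35% of their change in bond order on average at the transition state of the 3-fluorophenyl member, the two forming bonds have made 35% of their change in bond order on average at the transition state of the 4-chlorophenyl member, and the two forming bonds have made 35% of their change in bond order on average at the transition state of the 4-fluorophenyl member.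

How evenly do the two new bonds grow across the series? Here the calculation has a synchronicity of 0.96 at the transition state of the methoxymethyl member and a synchronicity of 0.96 at the transition state of the pentafluorophenyl member. The remaining three stand at a synchronicity of 0.97 at the transition state of the 3-fluorophenyl member, a synchronicity of 0.98 at the transition state of the 4-chlorophenyl member and a synchronicity of 0.98 at the transition state of the 4-fluorophenyl member.

That leaves the charges, atom by atom, starting at the nitrogen that carries the varied group. In rising order of the charge on N7 at the transition state: the methoxymethyl member, -0.21 e; the 4-fluorophenyl member, -0.17 e, and the pentafluorophenyl member, -0.17 e, and the 3-fluorophenyl member, -0.16 e, and the 4-chlorophenyl member, -0.16 e, about the same. At the open end of the azide, the calculation has -0.21 e on N4 at the transition state of the methoxymethyl member and -0.18 e on N4 at the transition state of the pentafluorophenyl member. Beside these stand -0.19 e on N4 at the transition state of the 3-fluorophenyl member, -0.19 e on N4 at the transition state of the 4-chlorophenyl member and -0.19 e on N4 at the transition state of the 4-fluorophenyl member. On the alkene carbons, the computed structures carry -0.27 e on C5 at the transition state of the methoxymethyl member and 0.10 e on C2. The same two carbons come out at -0.27 e on C5 at the transition state of the pentafluorophenyl member and 0.11 e on C2.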